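As drawn, `COC(=O)[N-:8][N+:9](C)=[CH2:1].O=C[CH:5]=[CH2:6]>>COC(=O)[N:8]1[N:9](C)[CH2:1][C@@H:5](C=O)[CH2:6]1` carries a methoxycarbonyl group on the reacting nitrogen N8 and a formyl group on the reacting carbon C5. The step drawn here, read from left to right, is a 1,3-dipolar cycloaddition of an azomethine imine to an alkene.

The azomethine imine `[CH2:1]=[N+:9](C)[N-:8]C(=O)OC` is a chain of three atoms: C1, N9 and N8. C1 is a methylene end with two hydrogens and a double bond to N9. N9 bears a methyl group and the formal positive charge, and it is singly bonded to N8. N8 bears the formal negative charge, and its other substituent is the methoxycarbonyl group, whose carbonyl carbon stands directly on this nitrogen. The alkene `[CH2:6]=[CH:5]C=O` has two differently substituted carbons. C6 is a bare methylene end, while C5 bears one hydrogen and the formyl group. The alkene double bond is thus joined through C5 to the aldehyde carbon. As drawn, neither the formyl group nor the methoxycarbonyl group changes any of its bonds, and the methyl group stays on N9.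

Two bonds form in this step. C1-C5 joins the methylene end of the azomethine imine to the substituted alkene carbon, and N8-C6 joins the negatively charged nitrogen to the bare methylene end of the alkene. C1-N9 drops to a single bond, and C5-C6 drops to a single bond. The transition state has an endo shape, with the formyl group s-cis to the reacting C5-C6 double bond. The product `COC(=O)[N:8]1[CH2:6][C@H:5](C=O)[CH2:1][N:9]1C` is a saturated five-membered ring with two adjacent nitrogens; its formal charges are gone, and C5 is now a stereocentre bearing the formyl group and one hydrogen.

Electronic energies in the gas phase, barriers from the complex of the two partners; both levels on geometries from B3LYP-D3(BJ)/def2-SVP. From the separated molecules this step's barrier at B3LYP/def2-SVP reads 0.6 kcal/mol; they first bind to a complex 2.3 kcal/mol below them, and from that complex the barriers here are counted. One caution: in a basis of this size each partner borrows the other's basis functions once the two are close, which lowers the complex and the transition state by a few kcal/mol against the separated molecules (basis-set superposition). From B3LYP/def2-SVP to B3LYP-D3(BJ)/def2-SVP this step's barrier goes from 2.9 kcal/mol to 1.8 kcal/mol: by -1.1 kcal/mol. Its class, 133 steps computed alike, has a median of -2.2 kcal/mol for that change, with eight of ten from -3.3 kcal/mol to -1.5 kcal/mol: this step lies over the upper end of that span. A next step of this class computed alike: its barrier at B3LYP/def2-SVP plus the class's median, give or take 1.1 kcal/mol, is what to expect at B3LYP-D3(BJ)/def2-SVP: it held in eight of ten or more of these steps. For this step too the sum came within the allowance: 0.7 kcal/mol, 1.1 kcal/mol from its barrier at B3LYP-D3(BJ)/def2-SVP; the allowance is the longer of the span's two sides, so a step beyond the span's nearer end can still lie within the allowance; taken as it is, the barrier at B3LYP/def2-SVP misses that at B3LYP-D3(BJ)/def2-SVP by 1.1 kcal/mol; this step is itself among the 133 steps counted.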